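`O=C1CC[N+:1](=[CH2:2])[N-:5]1.CN(C)C(=O)[CH:6]=[CH2:9]`

C2-C6 and N5-C9 are the bonds you have to make in `O=C1CC[N+:1](=[CH2:2])[N-:5]1.CN(C)C(=O)[CH:6]=[CH2:9]>>CN(C)C(=O)[C@@H:6]1[CH2:2][N:1]2CCC(=O)[N:5]2[CH2:9]1`. The step drawn here, read from left to right, is a 1,3-dipolar cycloaddition of an azomethine imine to an alkene. What does the dipole `[CH2:2]=[N+:1]1CCC(=O)[N-:5]1` bring? Its five-membered ring holds N1 and N5 side by side, two methylene groups and a carbonyl carbon, and you will find that carbonyl carbon bonded to N5. N1 carries the formal positive charge and a double bond out of the ring to the methylene end C2, while N5 carries the formal negative charge. And the alkene `[CH2:9]=[CH:6]C(=O)N(C)C`? Here C9 is a methylene end, and C6 bears one hydrogen and the dimethylamide group. So C2 meets C6, and N5 meets C9. Does any bond break outright? No: C2-N1 drops to a single bond, and C6-C9 drops to a single bond. What is new in `CN(C)C(=O)[C@@H:6]1[CH2:2][N:1]2CCC(=O)[N:5]2[CH2:9]1`? You now have a second five-membered ring, made of N1, C2, C6, C9 and N5, which shares N1 and N5 with the old ring, and both formal charges are gone. C6 is now a stereocentre carrying the dimethylamide group. Barriers from the separated molecules, in electronic energy, in the gas phase, on geometries optimised at B3LYP-D3(BJ)/def2-SVP. The path computed for this step runs through the exo saddle point. This step's barrier is 8.2 kcal/mol at M06-2X/def2-TZVP and 7.6 kcal/mol at ωB97M-V/def2-TZVP: it moves by -0.6 kcal/mol. In its class, 339 steps computed alike, the same change comes to -0.7 kcal/mol in the median and to between -1.2 kcal/mol and -0.1 kcal/mol in eight of ten: this step lies inside that span. Take the barrier at M06-2X/def2-TZVP of a next step computed alike and add the median of its class; the barrier at ωB97M-V/def2-TZVP should lie within 0.6 kcal/mol of that: in eight of ten cases or more a counted step stayed within the allowance. If nothing is added, this step's barrier at M06-2X/def2-TZVP is 0.6 kcal/mol off the one at ωB97M-V/def2-TZVP; the class's median added gives a sum of 7.5 kcal/mol, 0.1 kcal/mol away: within the allowance. This step is itself among the 339 steps counted.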